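`COc1ccc([N:9]=[N+:1]=[N-:3])cc1.C[C:8]#[CH:5]>>COc1ccc(-[n:9]2[n:1][n:3][cH:5][c:8]2C)cc1`

`N#Cc1cccc([N:9]=[N+:1]=[N-:3])c1.C[C:8]#[CH:5]>>C[c:8]1[n:9](-c2cccc(C#N)c2)[n:1][n:3][cH:5]1`

The two reactions shown share their class: either one, taken from left to right as drawn, is a 1,3-dipolar cycloaddition of an azide to an alkyne.

The same alkyne stands on the left-hand side of the 4-methoxyphenyl member and of the 3-cyanophenyl member, with a methyl group on C8 and a hydrogen on C5. Beside it stands an aryl azide, an unbranched chain of the three nitrogen atoms N9, N1 and N3, attached to its phenyl ring through N9. The right-hand side of each member holds a single molecule, a triazole, whose five-membered ring consists of N9, N1, N3, C5 and C8. Two bonds form, the same in both members: N9-C8 and N3-C5. Gone from the drawing are the triple bond between C8 and C5, the two cumulated double bonds of the nitrogen chain, and the formal charges on N1 and N3; N9-N1, N1-N3 and C8-C5 appear on the right-hand side as bonds of the ring. The one group changed from member to member is the aryl group, 4-methoxyphenyl in one and 3-cyanophenyl in the other. On both sides it sits directly on N9, an atom whose bonds change. Within that group, the methoxy group stands para and the cyano group meta to the ring carbon that carries N9.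

Only the level changes; the reaction energies stay electronic and in the gas phase; a reaction energy is, for both members, the difference between the separate, relaxed molecules of the two sides, left-hand side subtracted from right-hand side; lower means more negative or less positive, and a lower member is named only where the two differ by more than 1.0 kcal/mol; the four numbers rest on the structures optimised at B3LYP-D3(BJ)/def2-SVP. At M06-2X/def2-TZVP the reaction energy of the 4-methoxyphenyl member is -67.7 kcal/mol and that of the 3-cyanophenyl member -66.4 kcal/mol; the two differ by 1.3 kcal/mol, with the 4-methoxyphenyl member the lower. For the reaction energy at ωB97M-V/def2-TZVP the calculation returns -71.4 kcal/mol for the 4-methoxyphenyl member and -70.1 kcal/mol for the 3-cyanophenyl member: a difference of 1.3 kcal/mol, and the 4-methoxyphenyl member lies lower. The 3-cyanophenyl member's reaction energy less the 4-methoxyphenyl member's equals the energy of an exchange on paper, in which the 3-cyanophenyl member's reaction runs forwards and the 4-methoxyphenyl member's backwards. The step from M06-2X/def2-TZVP to ωB97M-V/def2-TZVP changes the reaction energy of the 4-methoxyphenyl member by -3.7 kcal/mol and that of the 3-cyanophenyl member by -3.7 kcal/mol; the difference is +1.3 kcal/mol both times: unchanged to the tenth. Within the class (420 counted pairs from 327 reactions), a pair's difference changes by a median of 0.2 kcal/mol, against 3.4 kcal/mol for a reaction energy alone, both as sizes; in eight pairs out of ten the change is 0.4 kcal/mol or less; ranking is possible at M06-2X/def2-TZVP for 291 pairs: at ωB97M-V/def2-TZVP the ranking comes out the same in 268, opposite in none, too close to call in 23; this pair was itself counted. In the case of one more pair from this class, the difference at ωB97M-V/def2-TZVP can be put equal to the one at M06-2X/def2-TZVP, a rule that is off by 0.4 kcal/mol or less eight times out of ten; in 268 of the 291 ranked pairs the lower member stays the same; single reaction energies are shifted at least twice as much, 3.4 kcal/mol against 0.2 kcal/mol in the median; agreement between the two settings is counted; the accuracy of either level is a separate matter. In this pair the difference is the same to the tenth at both settings, within the rule's 0.4 kcal/mol; the 4-methoxyphenyl member stays the lower member, at M06-2X/def2-TZVP and at ωB97M-V/def2-TZVP.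

How often such an estimate holds was counted on some computed cases of the class; for further cases it may hold less often.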